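`FC(F)[C:5]#[N+:6][N-:1][CH:9]=[CH2:8]`

What sits at the reacting atoms as drawn? A difluoromethyl group stands on C5, and C8 is the unsubstituted methylene end of a vinyl group whose other carbon, C9, stands on N1. The step, with its atoms labelled, is `FC(F)[C:5]#[N+:6][N-:1][CH:9]=[CH2:8]>>FC(F)[C:5]1=[N:6][N:1]=[CH:9][CH2:8]1`.

The step drawn here, read from left to right, is a 1,5-electrocyclisation of an N-vinyl nitrile imine.

What are the two molecules? The reactant `[CH2:8]=[CH:9][N-:1][N+:6]#[C:5]C(F)F` is an open chain with a formal plus charge on N6 and a formal minus charge on N1. The product `FC(F)[C:5]1=[N:6][N:1]=[CH:9][CH2:8]1` is an uncharged five-membered ring built from C5, N6, N1, C9 and C8.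

Which bonds are new, and which are gone? C5-C8 forms and closes the ring, and it is the one new bond. No bond is lost outright.

What becomes of the multiple bonds? The triple bond C5-N6 drops to a double bond. C9-C8 drops to a single bond, and N1-C9 rises to a double bond. The formal charges on N6 and N1 are absent on the product side.

The class is one in which one molecule becomes another; the two reaction energies told here are taken between the reactant and the product, each at its lowest located minimum, as the product side's energy less the reactant side's; a single level serves throughout, B3LYP-D3(BJ)/def2-SVP in the gas phase, for geometries and harmonic frequencies too.

The correction of this step is +1.3 kcal/mol: its reaction energy is -41.8 kcal/mol in electronic energy and -40.5 kcal/mol with zero-point energy.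

The correction is a change in zero-point energy, the energy that every vibration keeps even at absolute zero: no molecule is gained or lost here, so the correction reflects stiffer or softer vibrations, not more or fewer of them.

Leaving the class aside and counting all 14,077 computed steps in which one molecule becomes another, none larger than 26 non-hydrogen atoms, 0.0 kcal/mol is the median correction, and from -0.9 kcal/mol to +1.8 kcal/mol lie four in five; so a step of no known class is estimated by its electronic reaction energy unchanged, with 1.8 kcal/mol as the margin.

In this class by itself 133 steps are counted: a median correction of +1.5 kcal/mol, with four in five from +1.2 kcal/mol to +1.7 kcal/mol; this step's own correction lies inside that range.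

The reaction energy with zero-point energy of a further step of this class is estimated by its electronic reaction energy plus 1.5 kcal/mol, the margin being 0.3 kcal/mol (how far that range reaches from its median); the two margins come from how far the corrections scatter; the error of the level itself is in neither.

This step by the coarser rule: -41.8 kcal/mol unchanged, against -40.5 kcal/mol from the calculation, a gap of 1.3 kcal/mol, inside that rule's margin of 1.8 kcal/mol.

The class's rule on this step: -41.8 kcal/mol plus 1.5 kcal/mol gives -40.3 kcal/mol, 0.2 kcal/mol from the computed -40.5 kcal/mol, inside the class's margin of 0.3 kcal/mol; of the two the class's rule lands nearer. With the geometries unchanged, a better level, ωB97M-V/def2-TZVP, gives this step an electronic reaction energy of -53.9 kcal/mol.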